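Three bonds have to be made or broken in `CO[B:9](OC)[CH2:7]/[CH:6]=[CH:1]/Cl.FC(F)[CH:8]=[O:5]>>CO[B:9](OC)[O:5][C@@H:8](C(F)F)[C@@H:1](Cl)[CH:6]=[CH2:7]`: C1-C8 and B9-O5 form, and C7-B9 breaks. Three further bonds change their order within the same step. C6-C7, a single bond in the starting boron compound, rises to a double bond. C1-C6 drops to a single bond, and O5-C8, the carbonyl bond of the aldehyde, drops to a single bond as well.

The partners can be read atom by atom. The boron compound is an allylic boronic ester: B9 carries two methoxy groups and the methylene carbon C7, and C7 is joined to C6, which is doubly bonded to C1. C1 carries the chlorine and one hydrogen, and as drawn the chlorine and C7 stand on opposite sides of the double bond. The aldehyde has C8 doubly bonded to O5, and C8 also carries one hydrogen and a difluoromethyl group.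

Boron has three bonds in the starting ester and three in the product, so the count at B9 is unchanged: the two methoxy oxygens stay, and C7 gives way to O5. The new carbon-carbon bond does not arise at C7, the carbon that held boron. It arises at C1, at the opposite end of the three-carbon chain, so the double bond changes place along this chain: C1 and C6 share it in the reactant, C6 and C7 in the product. C7 ends as the terminal methylene of a vinyl group on C1. C1, now bearing chlorine, hydrogen, the vinyl group and C8, is a stereocentre in the product as drawn, and so is C8, which bears O5, hydrogen, the difluoromethyl group and C1. O5 ends as an oxygen bridging C8 and B9, so the product is a borate ester with three oxygens on boron. At the saddle point the reacting atoms C1, C6, C7, B9, O5 and C8 form a ring of six atoms in the shape of a chair.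

No structure was relaxed in a solvent: each number there rests on single points at the gas-phase geometries and is set against the gas phase; energies are electronic, at B3LYP-D3(BJ)/def2-SVP, the barrier counted from the complex of the two partners; 0.5 kcal/mol or less counts as about the same. The calculation gives this step a barrier of 11.3 kcal/mol in the gas phase. With the conductor-like model, acetonitrile lowers the barrier by 0.5 kcal/mol; toluene lowers it by 0.3 kcal/mol: both count as about the same as in the gas phase. With SMD, acetonitrile lowers the barrier by 0.5 kcal/mol; toluene leaves it unchanged to the tenth of a kcal/mol: both count as about the same as in the gas phase. The conductor-like model and SMD lie within 0.5 kcal/mol of each other in the barrier, for each solvent. The charges are IAO charges. The labelled atoms are C1, C6 and C7 of the three-carbon chain, C8 and O5 of the aldehyde, and the boron atom B9; at them C1-C8 and B9-O5 form, C7-B9 breaks, C6-C7 rises to a double bond, and C1-C6 and O5-C8 drop to single bonds. Signs aside, the labelled atoms bear 0.21 e less charge at the transition state than at the reactant end of the path. Take 100 steps computed alike whose labelled atoms bear over 0.10 e less charge, signs aside, at the transition state: acetonitrile in the conductor-like model lowers the barrier in 31 of them, leaves it about the same in 36 and raises it in 33; this step is among the 36 with about the same barrier; in SMD acetonitrile leaves this step's barrier about the same.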